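A: Take `c1c(-c2n3n[c:1]([NH:4][C:5](CC)=[O:2])[n:3]c3ccc2)ccc(c1)OC`, compound P. Start at the methoxy group and cross the benzene ring. That ring hangs on a fused bicycle, where a six-membered ring shares an edge with a five-membered ring holding three nitrogens. C1 sits in the five-membered ring between two of those nitrogens, N3 being one. From C1 we step out to N4, which holds H4 and the carbonyl carbon C5. An ethyl group closes the chain at C5.

B: Beside it stands `FC(F)(F)Oc1ccc(-c2cc([n:7]cc2)[C:10]([NH:11][c:12]2ncco2)=[O:9])cc1`, compound Q. Start at the trifluoromethoxy group, cross its benzene ring, and arrive at a pyridine ring containing N7. The ring carbon bonded to N7 carries the carbonyl carbon C10. Then comes N11 with H11, and N11 is bonded to C12 of an oxazole, a five-membered ring. C12 lies there between the ring nitrogen and the ring oxygen.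

A: Where do the structures and energies come from?

B: Both geometries and energies stem from the neural network potential OrbMol v2.

A: What kind of motion do we follow?

B: In each the step is a rotation around the carbon-nitrogen bond of an N-aryl amide. At both axes the nitrogen holds one hydrogen and one ring carbon flanked by ring atoms other than carbon. The carbonyl carbons part ways: C5 holds the ethyl group, whereas C10 holds the pyridine ring, with N7 on the adjacent ring position. These molecules differ in more than the groups beside the axis.

A: Begin with compound P. What does the climb cost?

B: Numbers mean gas-phase electronic energy, counted from the first minimum. The turn demands a barrier of 13.6 kcal/mol for compound P.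

A: From how many conformers?

B: Each barrier comes from one starting conformer only. The second minimum of compound P sits 3.0 kcal/mol above the first. That leaves a return barrier of compound P of 10.6 kcal/mol.

A: What happens at the axis?

B: H4 and C1 of compound P trade places: H4 is on the side of O2 in the first minimum, C1 in the second minimum. The torsion angle O2-C5-N4-H4 of compound P moves from about 0° through 74° at the transition state to about 170°. In the first minimum the torsion angle O2-C5-N4-C1 of compound P is about 180°, at the saddle point -58°, in the second minimum about 0°. At the transition state H4 and C1 of compound P straddle the carbonyl plane and lean toward O2. C5-N4 of compound P reads 1.46 Å at the saddle point, against 1.39 Å in the first minimum and 1.38 Å in the second minimum. At the saddle point C5-O2 of compound P comes to 1.20 Å; it is 1.21 Å in the first minimum and 1.21 Å in the second minimum. The angle sum at N4 of compound P goes from 360° in the first minimum to about 340° at the saddle point and to 360° in the second minimum.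

A: Does the fused bicycle stay still?

B: The group joined through N4-C1 of compound P turns as well. The departure from flat about N4-C1 of compound P is about 5° in the first minimum, about 30° in the transition state and about 15° in the second minimum.

A: Now compound Q.

B: The climb reaches a saddle point 18.7 kcal/mol above the start for compound Q. The end of compound Q lies 5.5 kcal/mol above the start. The side of O9 of compound Q is held by C12 in the first minimum and by H11 in the second minimum. C10-N11 of compound Q is 1.37 Å in the first minimum, 1.44 Å in the transition state and 1.37 Å in the second minimum.

A: Does H11 start out near N7 and leave it during the turn?

B: The contact H11···N7 of compound Q moves from 2.2 Å through 3.3 Å at the saddle point to 3.8 Å. A turn about N11-C12 of compound Q comes with the motion.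

A: How exact are these energies?

B: The potential approximates ωB97M-V with def2-TZVPD.

A: How many saddle points did we take?

B: A single way over the top was found per molecule, and more may exist.

A: Which barrier is the higher one?

B: The barrier of compound Q is 5.1 kcal/mol higher than that of compound P.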